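The ring of atoms in which the bonds change can be read from the reaction as drawn, `CCC[C:4]#[N+:8][N-:9]C.N#CC[N:1]=[CH2:5]>>CCC[C:4]1=[N:8][N:9](C)[CH2:5][N:1]1CC#N`: at the saddle point the reacting atoms C4, N8, N9, C5 and N1 form a ring of five atoms. The step drawn here, read from left to right, is a 1,3-dipolar cycloaddition of a nitrile imine to an imine. On the left, C4 carries the propyl chain and a triple bond to N8, which bears a formal positive charge; N9 bears the methyl group and a formal negative charge. In the other partner, N1 carries the cyanomethyl group and a double bond to the methylene carbon C5. Two bonds form, C4-N1 and N9-C5. In the same step N1-C5 drops to a single bond, and C4-N8 is drawn as a double bond in the product.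

The saddle point and the minima on both sides were optimised at B3LYP-D3(BJ)/def2-SVP. Every other level named below is a single point on that set of structures. How high is the barrier on these structures? What does each further level give for it, and for the reaction energy?

Unless something else is named, an energy here is an electronic energy at B3LYP-D3(BJ)/def2-SVP in the gas phase and a barrier is counted from the complex of the two partners. The calculation places the saddle point at a barrier of 8.1 kcal/mol above the complex of the two partners, in electronic energy at B3LYP-D3(BJ)/def2-SVP in the gas phase. For the path as a whole, the result is a -52.3 kcal/mol reaction energy between the minima at the two ends of the path, in electronic energy at B3LYP-D3(BJ)/def2-SVP in the gas phase.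

The next single point carries no dispersion term. It yields a barrier of 11.0 kcal/mol above the complex of the two partners, in electronic energy at B3LYP/def2-SVP//B3LYP-D3(BJ)/def2-SVP in the gas phase. The same single point gives a -50.8 kcal/mol reaction energy between the minima at the two ends of the path, in electronic energy at B3LYP/def2-SVP//B3LYP-D3(BJ)/def2-SVP in the gas phase. At B3LYP-D3(BJ)/def2-SVP, in electronic energy, the D3(BJ) dispersion term lowers the barrier, counted from the complex of the two partners, by 2.9 kcal/mol.

What does PBE0-D3(BJ)/def2-TZVP give? The saddle point stands at a barrier of 7.6 kcal/mol above the complex of the two partners, in electronic energy at PBE0-D3(BJ)/def2-TZVP//B3LYP-D3(BJ)/def2-SVP in the gas phase. The path comes out with a -57.1 kcal/mol reaction energy between the minima at the two ends of the path, in electronic energy at PBE0-D3(BJ)/def2-TZVP//B3LYP-D3(BJ)/def2-SVP in the gas phase. Going from B3LYP-D3(BJ)/def2-SVP to PBE0-D3(BJ)/def2-TZVP//B3LYP-D3(BJ)/def2-SVP, in electronic energy in the gas phase, moves the barrier, counted from the complex of the two partners, by 0.5 kcal/mol: the two values count as about the same.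

Then comes a further single point. This single point yields a barrier of 9.3 kcal/mol above the complex of the two partners, in electronic energy at M06-2X/6-311+G(d,p)//B3LYP-D3(BJ)/def2-SVP in the gas phase. Its value for the whole path is a -55.7 kcal/mol reaction energy between the minima at the two ends of the path, in electronic energy at M06-2X/6-311+G(d,p)//B3LYP-D3(BJ)/def2-SVP in the gas phase. Going from B3LYP-D3(BJ)/def2-SVP to M06-2X/6-311+G(d,p)//B3LYP-D3(BJ)/def2-SVP, in electronic energy in the gas phase, raises the barrier, counted from the complex of the two partners, by 1.2 kcal/mol.

And ωB97M-V/def2-TZVP? Here the saddle point stands at a barrier of 9.2 kcal/mol above the complex of the two partners, in electronic energy at ωB97M-V/def2-TZVP//B3LYP-D3(BJ)/def2-SVP in the gas phase. The two ends of the path are linked by a -57.1 kcal/mol reaction energy between the minima at the two ends of the path, in electronic energy at ωB97M-V/def2-TZVP//B3LYP-D3(BJ)/def2-SVP in the gas phase. Going from B3LYP-D3(BJ)/def2-SVP to ωB97M-V/def2-TZVP//B3LYP-D3(BJ)/def2-SVP, in electronic energy in the gas phase, raises the barrier, counted from the complex of the two partners, by 1.1 kcal/mol.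

One last single point remains. It assigns the step a barrier of 10.0 kcal/mol above the complex of the two partners, in electronic energy at ωB97X-D/6-311+G(d,p)//B3LYP-D3(BJ)/def2-SVP in the gas phase. For the whole path it gives a -56.9 kcal/mol reaction energy between the minima at the two ends of the path, in electronic energy at ωB97X-D/6-311+G(d,p)//B3LYP-D3(BJ)/def2-SVP in the gas phase. Going from B3LYP-D3(BJ)/def2-SVP to ωB97X-D/6-311+G(d,p)//B3LYP-D3(BJ)/def2-SVP, in electronic energy in the gas phase, raises the barrier, counted from the complex of the two partners, by 1.9 kcal/mol.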